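`Br/[CH:9]=[CH:4]/[CH:6]=[CH2:3].O=C(C(F)(F)F)[CH:8]=[CH2:7]`

Six atoms carry every change in this step, and at the saddle point they stand as a ring: C3, C6, C4 and C9 of the diene `Br/[CH:9]=[CH:4]/[CH:6]=[CH2:3]`, C8 and C7 of its partner `O=C(C(F)(F)F)[CH:8]=[CH2:7]`. The whole step is `Br/[CH:9]=[CH:4]/[CH:6]=[CH2:3].O=C(C(F)(F)F)[CH:8]=[CH2:7]>>O=C(C(F)(F)F)[C@@H:8]1[C@@H:9](Br)[CH:4]=[CH:6][CH2:3][CH2:7]1`. What can be read off the drawing alone? C3-C7 forms and C9-C8 forms. C3-C6 drops to a single bond, C4-C9 drops to a single bond, and so does C7-C8. C6-C4 rises to a double bond. The bromine stays on C9, and the trifluoroacetyl group stays on C8. The diene reacts in its s-cis form, and the transition state located here is the exo one.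

The drawing is silent on energy. How high is the barrier, and how does the number depend on the level that is asked? A convention has to be fixed at this point: what follows is electronic energy at B3LYP-D3(BJ)/def2-SVP in the gas phase wherever nothing else is named, with each barrier counted from the separated molecules. The saddle point and the minima on both sides were optimised there, and every other level below is a single point on those structures.

At the geometry's own level the climb is a barrier in electronic energy above the separated molecules at B3LYP-D3(BJ)/def2-SVP in the gas phase that comes to 6.5 kcal/mol. What lies on the product side? There the calculation finds a reaction energy of -47.4 kcal/mol in electronic energy between the separate, relaxed molecules of the two sides at B3LYP-D3(BJ)/def2-SVP in the gas phase.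

What comes of the same method taken without its D3(BJ) term? The single points return a barrier in electronic energy above the separated molecules at B3LYP/def2-SVP//B3LYP-D3(BJ)/def2-SVP in the gas phase that comes to 16.5 kcal/mol. Set against the starting level, in electronic energy in the gas phase, the change from B3LYP-D3(BJ)/def2-SVP to B3LYP/def2-SVP//B3LYP-D3(BJ)/def2-SVP raises the barrier, counted from the separated molecules, by 10.0 kcal/mol. The companion figure for the whole step is a reaction energy of -38.2 kcal/mol in electronic energy between the separate, relaxed molecules of the two sides at B3LYP/def2-SVP//B3LYP-D3(BJ)/def2-SVP in the gas phase.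

Next in line is another hybrid with the same basis set. This level yields a barrier in electronic energy above the separated molecules at PBE0-D3(BJ)/def2-SVP//B3LYP-D3(BJ)/def2-SVP in the gas phase that comes to 5.0 kcal/mol. As for the shift, in electronic energy in the gas phase, the change from B3LYP-D3(BJ)/def2-SVP to PBE0-D3(BJ)/def2-SVP//B3LYP-D3(BJ)/def2-SVP lowers the barrier, counted from the separated molecules, by 1.5 kcal/mol. Between the two sides it puts a reaction energy of -56.9 kcal/mol in electronic energy between the separate, relaxed molecules of the two sides at PBE0-D3(BJ)/def2-SVP//B3LYP-D3(BJ)/def2-SVP in the gas phase.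

One level remains, and it differs in basis set as well. What does it say of the two sides? It has a reaction energy of -46.8 kcal/mol in electronic energy between the separate, relaxed molecules of the two sides at ωB97X-D/def2-TZVP//B3LYP-D3(BJ)/def2-SVP in the gas phase. For the climb the result is a barrier in electronic energy above the separated molecules at ωB97X-D/def2-TZVP//B3LYP-D3(BJ)/def2-SVP in the gas phase that comes to 15.0 kcal/mol. Against the geometry's own level, in electronic energy in the gas phase, the change from B3LYP-D3(BJ)/def2-SVP to ωB97X-D/def2-TZVP//B3LYP-D3(BJ)/def2-SVP raises the barrier, counted from the separated molecules, by 8.5 kcal/mol.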